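`CO[C:4]([O:2][CH2:7][C:5](c1ccc(Cl)cc1)=[CH2:6])=[S:9]`

S9-C6 is the bond to be made and O2-C7 the bond to be broken in `CO[C:4]([O:2][CH2:7][C:5](c1ccc(Cl)cc1)=[CH2:6])=[S:9]>>CO[C:4](=[O:2])[S:9][CH2:6][C:5](c1ccc(Cl)cc1)=[CH2:7]`. As drawn, from left to right, this step is a [3,3] rearrangement of an O-allylic thiono compound to the S-allylic thiolo compound, drawn as one step. In the reactant, C4 is a carbon bonded to three heteroatoms: to S9 by a double bond, to O2 by a single bond, and to the oxygen of a methoxy group by a single bond. O2 carries the methylene carbon C7, which is bonded to the alkene carbon C5. C5 bears a phenyl ring with chlorine para to the point of attachment, and its double bond runs to the terminal methylene carbon C6. Sulfur and C6 are the two ends that the new bond joins, and the C7 end is the one that leaves O2. C5-C6 drops to a single bond and C7-C5 rises to a double bond, which makes C7 the terminal methylene carbon of the product. On the other side of the molecule, S9-C4 drops to a single bond and C4-O2 rises to a double bond. C4 in the product is a carbonyl carbon with O2 as its carbonyl oxygen, and its single bonds run to S9 and to the methoxy oxygen. S9 links that carbonyl carbon to the methylene carbon C6, which is bonded to C5. At the saddle point the reacting atoms form a ring of six atoms, in the chair shape. A solvent model enters by single points alone, on the geometries optimised in the gas phase; as its zero a barrier has the reactant at its lowest located minimum; one level serves throughout, B3LYP-D3(BJ)/def2-SVP, and the energies are electronic. In the gas phase this step's barrier is 26.6 kcal/mol; in a conductor-like polarizable continuum model of toluene it is 25.5 kcal/mol, a shift of -1.1 kcal/mol with the change of medium. Taking the 367 counted steps of the class together, the shift of the barrier has -0.9 kcal/mol as its median and -1.3 kcal/mol to -0.3 kcal/mol as the span of eight in ten; this step is one of the counted; it lies within that span. With a further step of the class in view, its barrier in the gas phase less 0.9 kcal/mol stands for the one in the conductor-like model of toluene; the margin on that is 0.6 kcal/mol, the farthest that the span runs from its median; the margin speaks of the shift alone and leaves open whether the continuum model is right; at 0.6 kcal/mol the margin is over half of the median's 0.9 kcal/mol: the rule says which way the barrier shifts rather than how far. Taking this step as the case, 26.6 kcal/mol less 0.9 kcal/mol is 25.7 kcal/mol, while the conductor-like model of toluene gives 25.5 kcal/mol; the two lie 0.2 kcal/mol apart, inside the margin; with nothing taken off the gap would be 1.1 kcal/mol.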